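`CN(C)/[CH:2]=[CH:4]/[CH:9]=[CH2:7].C/[CH:3]=[CH:8]/C#N`

Look at the bonds before anything else. C7-C8 forms and C2-C3 forms; these are the two new bonds between the diene `[CH2:7]=[CH:9]/[CH:4]=[CH:2]/N(C)C` and its partner `C/[CH:3]=[CH:8]/C#N`. Inside the diene, C7-C9 drops to a single bond and C4-C2 drops to a single bond, while C9-C4 rises to a double bond. In the partner, C8-C3 drops to a single bond. Written out with its labels, the step is `CN(C)/[CH:2]=[CH:4]/[CH:9]=[CH2:7].C/[CH:3]=[CH:8]/C#N>>CN(C)[C@H:2]1[CH:4]=[CH:9][CH2:7][C@@H:8](C#N)[C@@H:3]1C`.

Where do the groups stand? You can read it off the drawing: the dimethylamino group is on C2, the methyl group on C3, the cyano group on C8, and C7 is a plain methylene end. The product `C[C@H]1[C@H](C#N)CC=C[C@@H]1N(C)C` is a ring of six carbon atoms with one double bond left in it.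

And the saddle point? There the reacting atoms form a ring of six atoms, and its shape is endo. This saddle point and the minima on both sides of it were optimised at B3LYP-D3(BJ)/def2-SVP; each further level is a single point on those structures.

What do you want to know now? How high is the barrier at the level of the geometries? What does each of the further levels make of the same structures? And what does the dispersion term contribute? You need a convention before any energy: what follows is electronic energy at B3LYP-D3(BJ)/def2-SVP in the gas phase wherever nothing else is named, with each barrier counted from the separated molecules.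

Begin at home, where the calculation finds a 17.6 kcal/mol barrier in electronic energy above the separated molecules at B3LYP-D3(BJ)/def2-SVP in the gas phase. Take away the dispersion term and you have a 29.4 kcal/mol barrier in electronic energy above the separated molecules at B3LYP/def2-SVP//B3LYP-D3(BJ)/def2-SVP in the gas phase. With the second basis set you get a 21.6 kcal/mol barrier in electronic energy above the separated molecules at B3LYP-D3(BJ)/def2-TZVP//B3LYP-D3(BJ)/def2-SVP in the gas phase. Next in the row of names stands a 20.6 kcal/mol barrier in electronic energy above the separated molecules at ωB97X-D/def2-SVP//B3LYP-D3(BJ)/def2-SVP in the gas phase. Its companion yields a 24.3 kcal/mol barrier in electronic energy above the separated molecules at ωB97X-D/def2-TZVP//B3LYP-D3(BJ)/def2-SVP in the gas phase. The remaining level returns a 23.1 kcal/mol barrier in electronic energy above the separated molecules at ωB97M-V/def2-TZVP//B3LYP-D3(BJ)/def2-SVP in the gas phase.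

Now the shifts against the level of the geometries, in that same order. On the dispersion term: at B3LYP-D3(BJ)/def2-SVP, in electronic energy, the D3(BJ) dispersion term lowers the barrier, counted from the separated molecules, by 11.8 kcal/mol. Then the basis set: in electronic energy in the gas phase, the change from B3LYP-D3(BJ)/def2-SVP to B3LYP-D3(BJ)/def2-TZVP//B3LYP-D3(BJ)/def2-SVP raises the barrier, counted from the separated molecules, by 4.0 kcal/mol. What of the next name? In electronic energy in the gas phase, the change from B3LYP-D3(BJ)/def2-SVP to ωB97X-D/def2-SVP//B3LYP-D3(BJ)/def2-SVP raises the barrier, counted from the separated molecules, by 2.9 kcal/mol. For its companion, in electronic energy in the gas phase, the change from B3LYP-D3(BJ)/def2-SVP to ωB97X-D/def2-TZVP//B3LYP-D3(BJ)/def2-SVP raises the barrier, counted from the separated molecules, by 6.7 kcal/mol. And to close the row, in electronic energy in the gas phase, the change from B3LYP-D3(BJ)/def2-SVP to ωB97M-V/def2-TZVP//B3LYP-D3(BJ)/def2-SVP raises the barrier, counted from the separated molecules, by 5.5 kcal/mol.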